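Here is the step on the board: `C[C:8]1=[C:7](C#N)[C@:5]2(C#N)[CH:9]=[CH:6][C@H:4]1[CH2:10][CH2:2]2>>C[c:8]1[cH:4][cH:6][cH:9][c:5](C#N)[c:7]1C#N.[CH2:10]=[CH2:2]`. Let us read the neighbourhood of the reacting atoms. C5 carries a cyano group, and C7 beside it carries the second one. C8 carries the methyl group, and C4 carries a hydrogen. The C10-C2 bridge spans C4 and C5. C5-C2 and C4-C10 break, C10-C2 rises to a double bond, the ring carbons C4 through C9 end up in a benzene ring, and ethylene leaves. The step drawn here, read from left to right, is a retro-Diels-Alder loss of an alkene from a bicyclooctadiene to an arene.

How high should this climb be, and where should it land? The forecaster reasoned that the barrier would be set mainly by the cost of partly breaking two carbon-carbon sigma bonds. It expected this cost to come due before the stabilisation of the new ring was available. The forecaster expected the cyano groups on C5 and C7 to lower the barrier a little against the bare hydrocarbon. For the overall step, the forecaster argued that two sigma bonds would be traded for one carbon-carbon pi bond plus the stabilisation of the new ring. It concluded that the gain would outweigh the bond count and that the step would run downhill in electronic energy.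

Now we need numbers on the board. The setting, unless another is named: electronic energy, ωB97M-V/def2-TZVP//B3LYP-D3(BJ)/def2-SVP, the gas phase, with a barrier measured from the reactant at its lowest located minimum. We take the kinds of energy one at a time, starting from the bare electronic energy. The calculation arrives at a 35.9 kcal/mol barrier at ωB97M-V/def2-TZVP//B3LYP-D3(BJ)/def2-SVP in the gas phase, in electronic energy, above the reactant at its lowest located minimum. The blind forecast of 38.0 kcal/mol for the barrier in electronic energy above the reactant at its lowest located minimum at ωB97M-V/def2-TZVP//B3LYP-D3(BJ)/def2-SVP in the gas phase lies 2.1 kcal/mol over the calculated value.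

With the zero-point energy included, we come to a 33.2 kcal/mol barrier at ωB97M-V/def2-TZVP//B3LYP-D3(BJ)/def2-SVP in the gas phase, in electronic energy with zero-point energy, above the reactant at its lowest located minimum. The enthalpy of activation is the difference in enthalpy between the saddle point and the reactant: at each of them, the electronic energy plus the zero-point and thermal energy and the pressure-volume term. For that quantity we write a 33.6 kcal/mol barrier at ωB97M-V/def2-TZVP//B3LYP-D3(BJ)/def2-SVP in the gas phase, in enthalpy, above the reactant at its lowest located minimum. Next on the board comes a 32.8 kcal/mol barrier at ωB97M-V/def2-TZVP//B3LYP-D3(BJ)/def2-SVP in the gas phase, in free energy (harmonic, 1 atm), above the reactant at its lowest located minimum. The other standard state gives a 32.8 kcal/mol barrier at ωB97M-V/def2-TZVP//B3LYP-D3(BJ)/def2-SVP in the gas phase, in free energy (harmonic, 1 M), above the reactant at its lowest located minimum. The low modes bring us to a 32.8 kcal/mol barrier at ωB97M-V/def2-TZVP//B3LYP-D3(BJ)/def2-SVP in the gas phase, in free energy (low modes after Grimme, 1 atm), above the reactant at its lowest located minimum. Their treatment on the other standard state comes to a 32.8 kcal/mol barrier at ωB97M-V/def2-TZVP//B3LYP-D3(BJ)/def2-SVP in the gas phase, in free energy (low modes after Grimme, 1 M), above the reactant at its lowest located minimum.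

Now we turn to where the step leads. The path ends with a reaction energy of 1.3 kcal/mol at ωB97M-V/def2-TZVP//B3LYP-D3(BJ)/def2-SVP in the gas phase, in electronic energy, between the minima at the two ends of the path. We also note a reaction energy of -4.6 kcal/mol at B3LYP-D3(BJ)/def2-SVP in the gas phase, in electronic energy, between the minima at the two ends of the path. The calculation has a reaction energy of 4.5 kcal/mol at ωB97M-V/def2-TZVP//B3LYP-D3(BJ)/def2-SVP in the gas phase, in electronic energy, between the separate, relaxed molecules of the two sides. The blind forecast of -14.0 kcal/mol for the reaction energy in electronic energy between the separate, relaxed molecules of the two sides at ωB97M-V/def2-TZVP//B3LYP-D3(BJ)/def2-SVP in the gas phase lies 18.5 kcal/mol under the calculated value.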